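Let us read the drawing together, and you start with the groups around the atoms that react: `CC(=O)O[C:7](=[CH2:5])[CH2:3][N:8]=[N+:9]=[N-:1]>>CC(=O)O[C:7]([CH2:5][N:1]=[N+:9]=[N-:8])=[CH2:3]`. On the left, C7 carries the oxygen of the acetate group, holds a double bond to the methylene end C5, and is singly bonded to C3. C3 is a methylene group bearing the azide chain, with N8 attached to it, N9 in the middle and N1 at the free end. On the right, the same chain hangs from C5 through N1, and the double bond runs from C7 to C3. The acetate group stays on C7 on both sides. As drawn, from left to right, this step is a [3,3]-sigmatropic shift of an allylic azide (Winstein rearrangement). The molecules on the two sides of this step are the same, though atoms have changed places: the step is degenerate.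

Which bonds have to change? N8-C3 breaks and N1-C5 forms. C7-C5 drops to a single bond, and C3-C7 rises to a double bond. That leaves you with some open questions. How long are the two reacting bonds at the transition state? How far has each one come there? Where does the transition state stand between the two sides, and how high is it?

Take the lengths. The computed saddle point, with a single imaginary frequency of 364i cm-1, has N1-C5 at 2.06 Å and N8-C3 at 2.05 Å at the transition state. For the two ends of the path, you compare N8-C3 at 1.48 Å at the reactant end of the path with N1-C5 at 1.47 Å at the product end of the path.

Now, how far has each bond come? Bond orders are Wiberg bond orders in the IAO basis and charges are IAO charges, at B3LYP-D3(BJ)/def2-SVP. The saddle point has an N1-C5 bond order of 0.39 at the transition state and an N8-C3 bond order of 0.40. As for progress, N1-C5 stands at 40% of its change in bond order, and N8-C3 stands at 58% of its change in bond order. On average the two forming and breaking bonds stand at 49% of their change in bond order. The pair shows a synchronicity of 0.82 at the transition state.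

What about the atoms between the reacting ends? Along the carbon chain you find a C3-C7 bond order of 1.41 at the transition state beside a C7-C5 bond order of 1.42. Along the azide chain you find an N9-N1 bond order of 1.89 beside an N8-N9 bond order of 1.88.

And the two end nitrogens, what charge do they carry? N1 begins with a charge of -0.18 e on N1 at the reactant end of the path, and the saddle point has a charge of -0.28 e on N1 at the transition state. N8 begins with a charge of -0.30 e on N8 at the reactant end of the path, and the saddle point has a charge of -0.28 e on N8 at the transition state.

So where on the path are you? This is a central transition state, and the path has a single stage.

How high is the climb? What follows is electronic energy at ωB97M-V/def2-TZVP on geometries from B3LYP-D3(BJ)/def2-SVP in the gas phase, with each barrier counted from the reactant at its lowest located minimum, wherever nothing else is named. The calculation gives a barrier that comes to 29.5 kcal/mol above the reactant at its lowest located minimum, in electronic energy at ωB97M-V/def2-TZVP//B3LYP-D3(BJ)/def2-SVP in the gas phase.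

Where does the step end? Here you read a 0.0 kcal/mol reaction energy between the reactant and the product, each at its lowest located minimum, in electronic energy at ωB97M-V/def2-TZVP//B3LYP-D3(BJ)/def2-SVP in the gas phase.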